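I begin with what is drawn: `C(c1cc(c2[nH]ncc2c1)C)[C@@H:4]([c:2]1ncccc1)OC(N1CCC(CC1)c1cc2c(cccc2)[nH]c1=O)=O.c1cc2c(cc1)C(=O)[N:1](C2=O)[O:7]>>c1c2[nH]c(=O)c(C3CCN(CC3)C(=O)O[C:4]([c:2]3ncccc3)Cc3cc4c([nH]nc4)c(c3)C)cc2ccc1.C1([N:1](C(=O)c2ccccc12)[OH:7])=O`. Which atoms matter? On the left, C4 bears H4, C2 of the pyridine ring, the carbamate oxygen and a methylene group. O7 is bonded to N1 in the phthalimide oxyl. On the right, the former H4 is bonded to O7 and C4 bears three groups. C4-H4 breaks. H4-O7 forms. The reaction is a hydrogen atom transfer to the phthalimide N-oxyl radical.

I take the forecast next. The forecaster was shown the structures, the changing bonds, the method and what was asked, but no number. The forecaster reasoned that the electrophilic oxygen of the radical should take H4 from C4. It reasoned that the pyridine ring at C2 would weaken the C4-H4 bond. It expected the carbamate oxygen to weaken that bond as well. It thought the new oxygen-hydrogen bond should be fairly strong. The forecaster concluded that the step should be close to thermoneutral. It expected a nearly symmetric transition state from that. The forecaster argued that the oxygen-hydrogen distance should be a little shorter than the carbon-hydrogen distance, because the tighter oxygen-hydrogen bond would have a shorter equilibrium length.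

What about the barrier? The forecaster judged that this radical should remove activated hydrogens moderately slowly. It expected the electron-poor pyridine ring to disfavour attack by an electrophilic oxyl. It expected the carbamate oxygen to add to that polar mismatch. It expected radical stabilisation to pull the barrier down.

Now I turn to the calculation. How far has each bond stretched at the saddle point? I take the bond that breaks. I read a C4-H4 distance of 1.09 Å at the path's start beside C4-H4 measuring 1.32 Å at the transition state. The guess of 1.28 Å for C4-H4 ended up 0.04 Å too short.

Now the bond that forms. The transition state has H4-O7 at 1.23 Å. The guess of 1.22 Å for H4-O7 ended up 0.01 Å too short. The product has an H4-O7 distance of 0.97 Å at the path's product end.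

I check C4-C2 now. The computation yields C4-C2 of length 1.51 Å at the reactant end of the path, a C4-C2 distance of 1.49 Å in the transition state and a C4-C2 distance of 1.41 Å at the product end of the path. N1-O7 gets the same check. Here I read an N1-O7 distance of 1.25 Å at the path's reactant end, an N1-O7 distance of 1.32 Å at the transition state and an N1-O7 distance of 1.36 Å at the end of the path.

Now the energy. Gas-phase electronic energy is meant, counted from the partners' complex. The neural network potential OrbMol v2 supplied both energies and geometries. The potential aims to copy ωB97M-V/def2-TZVPD. A small network taught on like steps at the potential's target DFT level adjusted the electronic energies and left the geometries unchanged. How high is the climb? The step has a 21.8 kcal/mol barrier. The blind guess of 13.0 kcal/mol for the barrier came out 8.8 kcal/mol too low. The barrier starts from one arrangement and conformer of the partners, and a lower one may exist. The electronic energies hold no zero-point energy, while a hydrogen moves in this step.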